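`CS(=O)(=O)[N:9]=[N+:1]=[N-:3].CC[C:5]#[C:8]C`

How does the barrier of this azide-alkyne cycloaddition respond when the ethyl group on C5 is replaced by a methoxy group, and what does each transition state show?

The ethyl member is drawn as `CS(=O)(=O)[N:9]=[N+:1]=[N-:3].CC[C:5]#[C:8]C>>CC[c:5]1[n:3][n:1][n:9](S(C)(=O)=O)[c:8]1C`. The azide `CS(=O)(=O)[N:9]=[N+:1]=[N-:3]` carries a methylsulfonyl group on N9, and N3 is its terminal nitrogen. The alkyne `C[C:8]#[C:5]CC` has a methyl group on C8 and the ethyl group on C5. In the methoxy member the alkyne is `C[C:8]#[C:5]OC`, with oxygen attached directly to C5. The azide is the same in both. N9-C8 and N3-C5 are the two bonds that form, so the varied group stands on an atom that gains a bond.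

From these structures the forecaster reasoned that the sulfonyl group pulls density out of the azide and that the reaction is governed by donation from the alkyne into the azide. The ethyl group would be only a weak donor, while the methoxy group would be a strong one through the oxygen lone pair. That donor should raise the reactivity of the alkyne toward the azide, and it should lower the barrier. The forecaster thought that the same donor would polarize the triple bond and make C8 the nucleophilic carbon and C5 the electrophilic one. It reasoned that pairing C5 with the electrophilic N3 would be an imperfect match, so that only part of the gain would be realized. The forecaster concluded that the general activation would outweigh the mismatch. It expected the methoxy member to have the lower barrier by that partial gain.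

The setting, unless another is named: electronic energy, ωB97M-V/def2-TZVP//B3LYP-D3(BJ)/def2-SVP, the gas phase, with a barrier measured from the separated molecules. The blind forecast that the methoxy member would have the lower barrier does not hold: the barrier in electronic energy above the separated molecules at ωB97M-V/def2-TZVP//B3LYP-D3(BJ)/def2-SVP in the gas phase for the ethyl member, 19.1 kcal/mol, is lower than that for the methoxy member, 22.0 kcal/mol. As for the size of the gap, the blind forecast of 2.0 kcal/mol for the gap by which the methoxy member would lie below the other, both barriers taken in electronic energy above the separated molecules at ωB97M-V/def2-TZVP//B3LYP-D3(BJ)/def2-SVP in the gas phase, came out 4.9 kcal/mol too large. Stated from one member to the other, the barrier in electronic energy above the separated molecules at ωB97M-V/def2-TZVP//B3LYP-D3(BJ)/def2-SVP in the gas phase of the methoxy member lies 2.9 kcal/mol above that of the ethyl member.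

The varied group stands on C5. The bond to ask about then is N3-C5. The optimised structures have an N3-C5 distance of 2.11 Å at the transition state of the ethyl member and an N3-C5 distance of 2.14 Å at the transition state of the methoxy member. The other forming bond is N9-C8, and the comparison now needs a measure of bond change. Bond orders are Wiberg bond orders in the IAO basis, at B3LYP-D3(BJ)/def2-SVP. The two members are about the same in the N9-C8 distance and the mean share of their change in bond order that the two forming bonds have made, all at the transition state. Each structure lets the two forming bonds be read against each other: N3-C5 at the transition state of the ethyl member, 2.11 Å, is shorter than N9-C8, 2.31 Å, and N3-C5 at the transition state of the methoxy member, 2.14 Å, is shorter than N9-C8, 2.31 Å. On how evenly the two bonds form, the synchronicity at the transition state of the ethyl member, 0.82, is smaller than that at the transition state of the methoxy member, 0.88. As for the position on the path, the transition state is early in both members.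

The step ends at the substituted triazoles `CCc1nnn(S(C)(=O)=O)c1C` and `COc1nnn(S(C)(=O)=O)c1C`, where the three azide nitrogens and the two alkyne carbons stand in one ring. The reaction energy in electronic energy between the separate, relaxed molecules of the two sides at ωB97M-V/def2-TZVP//B3LYP-D3(BJ)/def2-SVP in the gas phase for the methoxy member, -74.5 kcal/mol, is lower than that for the ethyl member, -65.3 kcal/mol. Finally, for the barriers of the two members once more, the barrier in electronic energy above the separated molecules at B3LYP-D3(BJ)/def2-SVP in the gas phase for the ethyl member, 12.9 kcal/mol, is lower than that for the methoxy member, 14.9 kcal/mol.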